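`c1ccc(-[n:1]2[n:9][n:2][c:7](-c3ccncc3)[n:6]2)cc1`

Take the groups before anything else, and keep your eye on the tetrazole ring. A phenyl ring sits on the ring nitrogen N1. A pyridine ring sits on the ring carbon C7, joined through the carbon opposite its own nitrogen. You are looking at this step: `c1ccc(-[n:1]2[n:9][n:2][c:7](-c3ccncc3)[n:6]2)cc1>>c1ccc([N-:1][N+:6]#[C:7]c2ccncc2)cc1.[N:9]#[N:2]`. The step drawn here, read from left to right, is a loss of dinitrogen from a 2,5-disubstituted tetrazole to a nitrile imine.

What is the reactant, then? It is `c1ccc(-[n:1]2[n:9][n:2][c:7](-c3ccncc3)[n:6]2)cc1`, with a five-membered ring of one carbon and four nitrogens. Walk round that ring and you meet N1, N9, N2, C7 and N6, and then you are back at N1. So N1 has N9 and N6 as its ring neighbours, while C7 has N2 and N6 as its own. N9, N2 and N6 carry no substituent.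

Which bonds have to go? Two ring bonds break: C7-N2 and N1-N9. That cuts the ring in two places, and the neighbouring atoms N9 and N2 leave as one molecule. What stays joined? N1 and N6 remain bonded to each other, and each substituent remains on its own atom.

And what is new on each side? In `[C:7](#[N+:6][N-:1]c1ccccc1)c1ccncc1` the ring is gone, and an open chain runs from the phenyl ring through N1 and N6 to C7 and on to the pyridine ring. C7-N6 rises to a triple bond. N1 now bears a formal negative charge and N6 a formal positive charge. The other product is `[N:9]#[N:2]`, where N9-N2 rises to a triple bond.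

The geometries come from B3LYP-D3(BJ)/def2-SVP; the barriers, electronic energies in the gas phase, count from the reactant at its lowest located minimum. This step's barrier reads 38.6 kcal/mol at B3LYP-D3(BJ)/def2-SVP and 35.1 kcal/mol at B3LYP-D3(BJ)/def2-TZVP, a move by -3.5 kcal/mol. The class's own record, 125 steps computed alike: a median move of -3.5 kcal/mol, eight of ten from -3.8 kcal/mol to -3.2 kcal/mol: this step lies inside that span. A next step of this class computed alike: its barrier at B3LYP-D3(BJ)/def2-SVP plus the class's median, give or take 0.3 kcal/mol, is what to expect at B3LYP-D3(BJ)/def2-TZVP: it held in eight of ten or more of these steps. Tried on this step: 35.1 kcal/mol expected, 35.1 kcal/mol found at B3LYP-D3(BJ)/def2-TZVP: off by 0.0 kcal/mol, inside the allowance.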